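The forecaster could see the drawn structures, the bonds that change, and the method to be used; it could see no energy, no distance and no bond order. The starting material is `CCOCCO`, an ethyl ether of a two-carbon alcohol chain. In the labelled form, `OC[CH2:6][O:8][CH2:2][CH3:1]`, the ether oxygen O8 sits between the methylene carbon C2 and the carbon C6. C2 carries the methyl carbon C1, and C6 carries the hydrogen H6. The products are methane, `[CH4:1]`, and the charged fragment `[CH2-:2][O+:8]=[CH:6]CO`, drawn with a negative carbon next to a positive oxygen. To get there, C1-C2 breaks, C6-H6 breaks, and C1-H6 forms. The reacting atoms H6, C6, O8, C2 and C1 make a ring of five atoms at the transition state.

The forecaster reasoned that the methyl group would have to take up a hydrogen with no unsaturation to help it. It reasoned that the carbon-carbon bond to be broken should be an ordinary strong single bond. In the forecaster's view the fragment left behind would be poorly stabilised, with nothing on C2 to support its negative charge. The forecaster concluded that the step should be strongly uphill, and that the saddle point should therefore look like the products. It expected the carbon-carbon bond to be stretched a long way and the new bond from carbon to hydrogen to be already drawn in close. The forecaster expected the barrier to come near the cost of simply pulling that carbon-carbon bond apart.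

Now the geometry. The calculation gives a C1-C2 distance of 1.52 Å at the reactant end of the path and a C6-H6 distance of 1.11 Å. At the saddle point it finds C1-H6 at 1.36 Å and C1-C2 at 2.40 Å and C6-H6 at 1.43 Å at the transition state. The hydrogen ends its journey with a C1-H6 distance of 1.10 Å at the product end of the path. The saddle point has a single imaginary frequency of 1465i cm-1, and within that motion C1-H6 makes up 53% of the stretching of the three forming and breaking bonds in the imaginary mode, while C6-H6 makes up 47% of the stretching of the three forming and breaking bonds in the imaginary mode.

To judge how far each bond has come, a convention is needed: by bond order is meant the Wiberg bond order in the IAO basis, by charge the IAO charge, at B3LYP-D3(BJ)/def2-SVP. By that measure the calculation gives a C1-H6 bond order of 0.52 at the transition state, a C6-H6 bond order of 0.44 and a C1-C2 bond order of 0.38. For the hydrogen transfer, at the transition state, C6-H6 and C1-H6 are about equally far along. Over the whole set, the three forming and breaking bonds have made 57% of their change in bond order on average at the transition state. According to the calculation, along the path the bonds change in one stage.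

Then the energies, again with a convention: energies are given in electronic energy at ωB97M-V/def2-TZVP//B3LYP-D3(BJ)/def2-SVP in the gas phase, unless something else is named, and a barrier is counted from the minimum at the reactant end of the path. The calculation gives a reaction energy of 76.5 kcal/mol in electronic energy between the minima at the two ends of the path at ωB97M-V/def2-TZVP//B3LYP-D3(BJ)/def2-SVP in the gas phase. For the climb, the same saddle point gives a barrier in electronic energy above the minimum at the reactant end of the path in the gas phase of 92.0 kcal/mol at B3LYP-D3(BJ)/def2-SVP, 99.5 kcal/mol at M06-2X/def2-TZVP and 99.2 kcal/mol at ωB97M-V/def2-TZVP.

That leaves the guesses, one by one. On the height of the climb, the blind forecast of 96.0 kcal/mol for the barrier in electronic energy above the minimum at the reactant end of the path at ωB97M-V/def2-TZVP//B3LYP-D3(BJ)/def2-SVP in the gas phase came out 3.2 kcal/mol too low. On the new bond to hydrogen, the blind forecast of 1.35 Å for C1-H6 at the transition state came out 0.01 Å too short, which counts as a hit. On the carbon-carbon distance, the forecast of 2.25 Å for C1-C2 came out 0.15 Å too short, which counts as a hit. On the look of the saddle point, the blind forecast that the transition state would be late does not hold: this is a central transition state.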